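`[CuH:3]<-1<-2(<-[CH2:1]=[CH:2]1COc1ccc(cc1)N1C(=NC(N)=NC1(C)C)N)<-[P](C)(CCC[P]2(C)C)C`

Begin with what sits next to the metal: on Cu3 you find the hydride H3, the alkene C1-C2 held side-on, and a pair of phosphorus donors. Here is the step, a copper hydride holding an alkene that turns into a copper alkyl: `[CuH:3]<-1<-2(<-[CH2:1]=[CH:2]1COc1ccc(cc1)N1C(=NC(N)=NC1(C)C)N)<-[P](C)(CCC[P]2(C)C)C>>[Cu:3]<-1([CH2:1][CH2:2]COc2ccc(cc2)N2C(=NC(N)=NC2(C)C)N)<-[P](C)(CCC[P]1(C)C)C`. At the start Cu3 carries bis(dimethylphosphino)propane. Take a moment with the drawing before you touch any figure. What is going on? What happens here is the shift of a hydride from copper to the inner carbon of a bound alkene. Now read the alkene. C1 is a bare methylene, and C2 is the inner carbon, which carries the side chain, an aryl ether that ends in a ring of carbon and nitrogen bearing amino groups and a dimethyl carbon. That side chain touches the metal in neither drawing, and its own bonds stay as they are. Which atoms take part, then? As the drawing has it, C2-H3 forms, and Cu3-H3 and Cu3-C2 break. Look at the end of the drawing: Cu3 keeps its phosphorus donors and holds C1 by an ordinary sigma bond, while C2 now bears the former H3, C1 and the side chain.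

Which way round does the hydride add? The direction of addition was fixed by the drawing and not found by the calculation, and the direction with Cu3 on C2 is not told here. Does it have another target in the molecule? Whether the hydride would take another group of the molecule first was not examined. Keep both questions in mind as you go on. Both energies and geometries stem from OrbMol v2 (a neural network potential); the potential was trained to reproduce ωB97M-V/def2-TZVPD, and geometries and energies carry a correction from a small network, which learned at that level from related steps but from none that leave copper on the end carbon. All three points were calculated as singlets.

Turn to the shape at each point, and take the metal first. Cu3-H3 passes from 1.59 Å in the first minimum to 1.61 Å at the saddle, and in the first minimum Cu3-C2 is 2.18 Å, at the saddle point 2.11 Å. Where is the moving hydrogen heading? C2-H3 stands at 1.66 Å at the transition state. What happens to the alkene meanwhile? C2-C1 is 1.36 Å in the first minimum and 1.42 Å at the saddle point. And the second minimum? Bond lengths at the end are left out, as too few were checked.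

Now for the energies. The measure is gas-phase electronic energy, from the first minimum. The way forward begins with a climb of 11.1 kcal/mol to the saddle point. The path was traced from a single starting conformer. What does the whole step yield? Counted from the start, the final form is 11.6 kcal/mol lower. The alkyl then faces 22.7 kcal/mol for the reverse step. The electronic energies hold no zero-point energy, while a hydrogen moves in this step.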